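At the reactant end of the path, before any bond has started to change, the step reads `C/[N:2]=[N+:3](\C)[N-:7]C(=O)C(F)(F)F.c1csc([C:8]#[CH:1])c1>>C[N:2]1[N:3](C)[N:7](C(=O)C(F)(F)F)[C:8](c2cccs2)=[CH:1]1`.

The step drawn here, read from left to right, is a 1,3-dipolar cycloaddition of an azimine to an alkyne.

Take the left side, molecule by molecule. The azimine is `C/[N:2]=[N+:3](\C)[N-:7]C(=O)C(F)(F)F`, an open chain of three nitrogen atoms: N2, N3 and N7. N2 carries a methyl group and is joined to N3 by a double bond. N3 carries the second methyl group and the formal positive charge. N7 carries the formal negative charge and is joined to a carbonyl carbon, and that carbonyl carbon bears a trifluoromethyl group. N7 therefore carries a trifluoroacetyl group.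

The alkyne is `c1csc([C:8]#[CH:1])c1`. Its triple bond runs between C8 and C1. C1 is the terminal carbon and carries one hydrogen. C8 carries a thiophene ring, attached through the ring carbon next to sulfur.

Now pair the ends. The nitrogen chain ends in N2 and N7, and the alkyne offers C1 and C8. As drawn, N2 goes to C1 and N7 goes to C8: the end with the methyl group meets the carbon with the hydrogen, and the end with the trifluoroacetyl group meets the carbon with the thiophene ring.

Two bonds form in this step, N2-C1 and N7-C8. No bond comes apart. N2-N3 drops to a single bond, and C1-C8 drops to a double bond. N3-N7 is drawn as a single line on both sides.

The right side is `C[N:2]1[N:3](C)[N:7](C(=O)C(F)(F)F)[C:8](c2cccs2)=[CH:1]1`, a neutral ring made of N2, N3, N7, C8 and C1, with the formal charges of the azimine gone. In it N2 and N3 keep their methyl groups, N7 keeps the trifluoroacetyl group, C8 keeps the thiophene ring and C1 keeps its hydrogen.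

Between these two ends lies the saddle point, where the reacting atoms form a ring of five atoms: N2, N3, N7, C8 and C1.

How far a bond has come means the share that it has made of its change in Wiberg bond order between the path's two ends; energies are electronic, at B3LYP-D3(BJ)/def2-SVP, in the gas phase, counted from the complex of the two partners.

The step has a barrier of 13.8 kcal/mol and a reaction energy of -49.8 kcal/mol.

The saddle point has N2-C1 at 1.99 Å (bond order 0.41) and N7-C8 at 2.42 Å (bond order 0.20).

There the two forming bonds have come 28% of their way on the mean; in its class, 158 steps computed alike, the median is 30% and eight of ten lie between 28% and 32%: this step lies at the lower edge of that span, within a point of its end.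

Up to a reaction energy of -51.5 kcal/mol, their median, these steps make up the more downhill half, with saddle points at a median of 29%; the other half at 30%: within a point of each other: in this class the two halves do not part; this step is of the less downhill half.

Taken class by class, 87 classes computed alike: the classes' saddle points lie at a median of 27% in the third with the most downhill median reaction energies (-107.9 kcal/mol to -31.5 kcal/mol), 39% in the middle third, 51% in the third at the uphill end (-9.5 kcal/mol to +39.7 kcal/mol); this step's class, at -51.5 kcal/mol, belongs to the first third; for related steps textbooks know this direction, the more downhill the earlier the saddle point, as the Hammond postulate.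

Within 2 points of the median of this step's class: there lie eight of ten or more of its steps, and so much a next step of the class has to allow for.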